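On seeing `CCC(=O)c1ccc(/[N:5]=[C:9](\C)[N:8]=[N+:6]=[N-:7])cc1>>CCC(=O)c1ccc(-[n:5]2[c:9](C)[n:8][n:6][n:7]2)cc1` the forecaster thought at once of the azide end N7 swinging round onto the imine nitrogen N5. As drawn, from left to right, this step is an azide-tetrazole ring closure.

The drawing gives the rest of the layout. N5 carries the aryl ring, and that ring has the propanoyl group in the para position. C9 carries a methyl group. N8 hangs on C9 and starts a chain of three nitrogens that ends in N7. The propanoyl group and the aryl ring look the same on both sides of the arrow. One new bond forms, N5-N7, and no bond is marked as breaking. The ring in the product holds five atoms, four nitrogens and one carbon.

The forecaster reasoned that the main price of the step would be bending the straight azide unit toward N5. It also expected a cost for pyramidalizing N5 as its lone pair and the imine pi system shifted. The forecaster reasoned that the stabilisation gained in the new ring would pay back part of that cost. The forecaster thought the para propanoyl group would pull electron density away from N5. It reasoned, mistakenly, that this pull should ease the closure a little, when in fact such a pull makes N5 less nucleophilic and favours the open azide. The methyl group on C9 was expected to matter little. The forecaster judged that bending would be the main charge on the step, and it guessed a figure for the climb on that basis. The forecaster expected N5-N7 to be still long at the transition state. The forecaster judged that the transition state would be early because the ring product should lie well below the reactant and bond formation should be only partly advanced.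

Now for the energies. Unless something else is named, an energy here is an electronic energy at M06-2X/def2-TZVP on geometries from B3LYP-D3(BJ)/def2-SVP in the gas phase, and a barrier is counted from the minimum at the reactant end of the path.

The saddle point between the open chain and the ring has a single imaginary frequency of 262i cm-1. The calculation puts the climb to it at a barrier in electronic energy above the minimum at the reactant end of the path at M06-2X/def2-TZVP//B3LYP-D3(BJ)/def2-SVP in the gas phase that comes to 18.2 kcal/mol. The blind forecast of 21.0 kcal/mol for the barrier in electronic energy above the minimum at the reactant end of the path at M06-2X/def2-TZVP//B3LYP-D3(BJ)/def2-SVP in the gas phase was 2.8 kcal/mol too high. The whole step comes out with a reaction energy of -14.0 kcal/mol in electronic energy between the minima at the two ends of the path at M06-2X/def2-TZVP//B3LYP-D3(BJ)/def2-SVP in the gas phase.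

Next, the new bond. The finished ring has N5-N7 measuring 1.36 Å at the product end of the path, and the optimised saddle point has N5-N7 measuring 2.15 Å at the transition state. The forecast of 2.05 Å for N5-N7 was 0.10 Å too short, which counts as a hit.

To see how far the electrons have moved, two definitions are needed. The charges are IAO charges and the bond orders are of Wiberg's kind, in the IAO basis, at B3LYP-D3(BJ)/def2-SVP.

Take the two closing atoms in turn. The computed structures give N5 with a charge of -0.31 e at the reactant end of the path and N5 with a charge of -0.24 e at the transition state. Its partner comes with N7 with a charge of -0.11 e at the reactant end of the path and N7 with a charge of -0.06 e at the transition state.

Then the bonds at the saddle point. The new link has an N5-N7 bond order of 0.33. N5-N7 stands at 25% of its change in bond order. Its neighbours show a C9-N8 bond order of 1.16, an N5-C9 bond order of 1.66 and an N6-N7 bond order of 2.21. Along the path the bonds change in one stage. The blind forecast that the transition state would be early holds: the transition state is early.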